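`O=[C:1]=[CH2:4].CC(O)[CH:3]=[CH2:8]`

Let me start with the ring. At the saddle point the reacting atoms close a ring of six atoms: C1, C4, H8, C8, C3, H3. I walk round it. C1 and C4 belong to the ketene `O=[C:1]=[CH2:4]`. C3 and C8 are the alkene carbons of `CC(O)[CH:3]=[CH2:8]`, and each of them carries one of the two hydrogens that move.

Now the bonds. H3 sits on C3 and goes to C1, the ketene's central carbon. That means C3-H3 breaks and C1-H3 forms. H8 sits on C8 and goes to C4, the methylene end. That means C8-H8 breaks and C4-H8 forms. Two bonds break, two bonds form. The alkene has given away two hydrogens, so C3-C8 rises to a triple bond. The ketene has taken both, so C4-C1 drops to a single bond. The carbonyl oxygen stays where it is. The methyl group and the hydroxyl group on the neighbouring carbon stay as well. The products are `CC=O` and `C#CC(C)O`. I commit to that: a double hydrogen transfer from one molecule to the other, in one step.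

What does it cost to reach this ring? What is left over at the end? And how does each number depend on the level that is asked? I need a convention before any energy: energies are given in electronic energy at B3LYP-D3(BJ)/def2-SVP in the gas phase, unless something else is named, and a barrier is counted from the separated molecules.

I take the geometry's own level as the starting point. The calculation finds a barrier in electronic energy above the separated molecules at B3LYP-D3(BJ)/def2-SVP in the gas phase that comes to 62.5 kcal/mol. For the two sides of the reaction it has a reaction energy in electronic energy between the separate, relaxed molecules of the two sides at B3LYP-D3(BJ)/def2-SVP in the gas phase that comes to 18.6 kcal/mol.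

Next level, a single point on the same set of geometries. Here I get a barrier in electronic energy above the separated molecules at B3LYP/def2-SVP//B3LYP-D3(BJ)/def2-SVP in the gas phase that comes to 66.5 kcal/mol. As for the shift, going from B3LYP-D3(BJ)/def2-SVP to B3LYP/def2-SVP//B3LYP-D3(BJ)/def2-SVP, in electronic energy in the gas phase, raises the barrier, counted from the separated molecules, by 4.1 kcal/mol. The products come out with a reaction energy in electronic energy between the separate, relaxed molecules of the two sides at B3LYP/def2-SVP//B3LYP-D3(BJ)/def2-SVP in the gas phase that comes to 17.9 kcal/mol.

On to the third level. The computed result is a barrier in electronic energy above the separated molecules at M06-2X/def2-TZVP//B3LYP-D3(BJ)/def2-SVP in the gas phase that comes to 72.3 kcal/mol. Set against the starting point, going from B3LYP-D3(BJ)/def2-SVP to M06-2X/def2-TZVP//B3LYP-D3(BJ)/def2-SVP, in electronic energy in the gas phase, raises the barrier, counted from the separated molecules, by 9.9 kcal/mol. Beside it stands a reaction energy in electronic energy between the separate, relaxed molecules of the two sides at M06-2X/def2-TZVP//B3LYP-D3(BJ)/def2-SVP in the gas phase that comes to 16.0 kcal/mol.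

One level remains. The saddle point now shows a barrier in electronic energy above the separated molecules at ωB97M-V/def2-TZVP//B3LYP-D3(BJ)/def2-SVP in the gas phase that comes to 72.3 kcal/mol. The two sides are separated by a reaction energy in electronic energy between the separate, relaxed molecules of the two sides at ωB97M-V/def2-TZVP//B3LYP-D3(BJ)/def2-SVP in the gas phase that comes to 16.6 kcal/mol. For the shift of this level, going from B3LYP-D3(BJ)/def2-SVP to ωB97M-V/def2-TZVP//B3LYP-D3(BJ)/def2-SVP, in electronic energy in the gas phase, raises the barrier, counted from the separated molecules, by 9.8 kcal/mol.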